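Start with the alkene partner, `CCC(=O)/[CH:8]=[CH:5]/C`. C8 carries a ketone carbonyl with an ethyl group on its far side, C5 carries a methyl group, and the double bond C5-C8 links the two. The other partner is nitrous oxide, `[N-:4]=[N+:6]=[O:7]`, with N4 at one end and O7 at the other. The whole step as drawn is `[N-:4]=[N+:6]=[O:7].CCC(=O)/[CH:8]=[CH:5]/C>>CCC(=O)[C@H:8]1[N:4]=[N:6][O:7][C@@H:5]1C`.

As drawn, from left to right, this step is a 1,3-dipolar cycloaddition of nitrous oxide to an alkene.

Two bonds form: O7-C5 and N4-C8. C5-C8 drops to a single bond, O7-N6 drops to a single bond, and a ring of five atoms closes.

One would expect nitrous oxide to be a reluctant partner. The forecaster reasoned that the oxygen keeps a tight hold on the pi electrons and that the frontier orbitals would be poorly matched to the alkene. It also reasoned that the linear molecule would give up much of its stabilisation on bending into the ring. The forecaster thought N4 would attach to the carbon next to the carbonyl rather than the more electrophilic carbon, so the polarisation of the alkene should work against the new bonds; this argument probably mistakes N4 for the nucleophilic end, which in nitrous oxide is usually taken to be the oxygen. The methyl group on C5 should add a small cost at the oxygen end. For the overall energy, the forecaster reasoned that the lost stabilisation, the new ring and the weak nitrogen-oxygen link would offset much of the gain from the new bonds. It expected a step that still runs downhill.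

To put numbers on all this, the terms come first. The setting, unless another is named: electronic energy, ωB97M-V/def2-TZVP//B3LYP-D3(BJ)/def2-SVP, the gas phase, with a barrier measured from the separated molecules. For this path the calculation gives a barrier of 26.9 kcal/mol in electronic energy above the separated molecules at ωB97M-V/def2-TZVP//B3LYP-D3(BJ)/def2-SVP in the gas phase. The blind forecast of 33.0 kcal/mol for the barrier in electronic energy above the separated molecules at ωB97M-V/def2-TZVP//B3LYP-D3(BJ)/def2-SVP in the gas phase turned out 6.1 kcal/mol too high.

The two partners can also start from the complex they form, and counting from there yields a barrier of 30.5 kcal/mol in electronic energy above the complex of the two partners at ωB97M-V/def2-TZVP//B3LYP-D3(BJ)/def2-SVP in the gas phase. For the gap between the two zeros, counted from the complex of the two partners the barrier in electronic energy at B3LYP-D3(BJ)/def2-SVP in the gas phase is 4.8 kcal/mol higher than counted from the separated molecules. One caution: in a basis of this size each partner borrows the other's basis functions once the two are close, which lowers the complex and the transition state by a few kcal/mol against the separated molecules (basis-set superposition).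

What happens when the method changes and the structures stay as they are? With the saddle point and the minima on both sides kept as optimised at B3LYP-D3(BJ)/def2-SVP, the barrier in electronic energy above the separated molecules in the gas phase comes to 22.1 kcal/mol at B3LYP-D3(BJ)/def2-SVP, 25.6 kcal/mol at B3LYP/6-31G(d), 26.2 kcal/mol at M06-2X/6-311+G(d,p), 24.6 kcal/mol at M06-2X/6-31G(d) and 26.9 kcal/mol at ωB97M-V/def2-TZVP. Step by step, from B3LYP-D3(BJ)/def2-SVP to B3LYP/6-31G(d)//B3LYP-D3(BJ)/def2-SVP the barrier, counted from the separated molecules, rises by 3.5 kcal/mol; both barriers are in electronic energy in the gas phase. Next, from B3LYP-D3(BJ)/def2-SVP to M06-2X/6-31G(d)//B3LYP-D3(BJ)/def2-SVP the barrier, counted from the separated molecules, rises by 2.5 kcal/mol; both barriers are in electronic energy in the gas phase. With the third method, from B3LYP-D3(BJ)/def2-SVP to M06-2X/6-311+G(d,p)//B3LYP-D3(BJ)/def2-SVP the barrier, counted from the separated molecules, rises by 4.1 kcal/mol; both barriers are in electronic energy in the gas phase.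

A last question is what a surrounding medium does. At B3LYP-D3(BJ)/def2-SVP, in electronic energy, a conductor-like polarizable continuum model of acetonitrile in place of the gas phase moves the barrier, counted from the separated molecules, by 1.0 kcal/mol: the two values count as about the same. Changing the model, at B3LYP-D3(BJ)/def2-SVP, in electronic energy, the SMD (solvation model based on density) continuum model of acetonitrile in place of the gas phase moves the barrier, counted from the separated molecules, by 0.4 kcal/mol: the two values count as about the same. Turning to the other solvent, at B3LYP-D3(BJ)/def2-SVP, in electronic energy, a conductor-like polarizable continuum model of toluene in place of the gas phase moves the barrier, counted from the separated molecules, by 0.6 kcal/mol: the two values count as about the same. Changing the model once more, at B3LYP-D3(BJ)/def2-SVP, in electronic energy, the SMD (solvation model based on density) continuum model of toluene in place of the gas phase moves the barrier, counted from the separated molecules, by 0.1 kcal/mol: the two values count as about the same.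

Now to where the step leads. The ring product lies at a reaction energy of -10.2 kcal/mol in electronic energy between the separate, relaxed molecules of the two sides at ωB97M-V/def2-TZVP//B3LYP-D3(BJ)/def2-SVP in the gas phase. The blind forecast of -12.0 kcal/mol for the reaction energy in electronic energy between the separate, relaxed molecules of the two sides at ωB97M-V/def2-TZVP//B3LYP-D3(BJ)/def2-SVP in the gas phase turned out 1.8 kcal/mol too low, which counts as a hit. The path has a reaction energy of -6.6 kcal/mol in electronic energy between the minima at the two ends of the path at ωB97M-V/def2-TZVP//B3LYP-D3(BJ)/def2-SVP in the gas phase. The same path shows a reaction energy of -0.5 kcal/mol in electronic energy between the minima at the two ends of the path at B3LYP-D3(BJ)/def2-SVP in the gas phase.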